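Which bonds change between the labelled atoms of `Cl[C:1]#[N+:9][O-:4].N#CC[N:6]=[CH2:2]>>N#CC[N:6]1[C:1](Cl)=[N:9][O:4][CH2:2]1`, and what barrier does this step carry? In the first reactant, C1 bears a chlorine atom and is joined by a triple bond to N9, which carries a formal positive charge; O4, singly bonded to N9, carries a formal negative charge. In the second reactant, N6 bears a cyanomethyl group, a methylene carbon carrying the cyano group, and is joined by a double bond to C2, a methylene end with two hydrogens and no other substituent. As drawn, from left to right, this step is a 1,3-dipolar cycloaddition of a nitrile oxide to an imine.

The reacting atoms are C1, N9 and O4 of the three-atom chain, and N6 and C2 of the double bond. Two bonds form. The new bond C1-N6 joins the chlorine-bearing carbon to the imine nitrogen, and the new bond O4-C2 joins the negatively charged oxygen to the methylene end. No bond breaks, and the chlorine atom and the cyanomethyl group stay where they are drawn. C1-N9 drops from a triple to a double bond, and N6-C2 drops to a single bond. O4 is singly bonded to N9 on both sides of the arrow as drawn. The product holds a new ring of five atoms, running N6, C1, N9, O4, C2 and back to N6. In it, C1 bears the chlorine atom and a double bond to N9, N6 bears the cyanomethyl group and single bonds to C1 and C2, and C2 bears N6, O4 and its two hydrogens. The product is drawn without formal charges.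

Gas phase, electronic energies, barriers from the separated molecules; the geometries come from B3LYP-D3(BJ)/def2-SVP. This step's barrier reads 10.9 kcal/mol at B3LYP/def2-SVP and 4.8 kcal/mol at B3LYP-D3(BJ)/def2-SVP, a move by -6.1 kcal/mol. The class's own record, 57 steps computed alike: a median move of -7.9 kcal/mol, eight of ten from -9.2 kcal/mol to -5.7 kcal/mol: this step lies inside that span. What to allow for on a next step of this class computed alike: 2.2 kcal/mol around the barrier at B3LYP/def2-SVP with the class's median added, as in eight of ten or more of these steps. This step's own sum, 3.0 kcal/mol, misses its barrier at B3LYP-D3(BJ)/def2-SVP by 1.8 kcal/mol: within the allowance; taken as it is, the barrier at B3LYP/def2-SVP misses that at B3LYP-D3(BJ)/def2-SVP by 6.1 kcal/mol; this step is itself among the 57 steps counted.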